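`COC(OC)[C:8](=[C:2]=[O:9])[C:10](C)=[O:7].[CH2:5]=[O:1]`

C8 carries a dimethoxymethyl group, is joined to the acetyl carbon C10 and is double-bonded to the ketene carbon C2, which bears O9. C10 bears a methyl group and the carbonyl oxygen O7, and the partner molecule is formaldehyde, with C5 double-bonded to O1. The reaction as drawn is `COC(OC)[C:8](=[C:2]=[O:9])[C:10](C)=[O:7].[CH2:5]=[O:1]>>COC(OC)[C:8]1=[C:10](C)[O:7][CH2:5][O:1][C:2]1=[O:9]`. As drawn, from left to right, this step is a [4+2] cycloaddition of an alpha-oxoketene with a carbonyl compound to a 1,3-dioxin-4-one. Two bonds form: O7-C5 and C2-O1. As drawn, C10-C8 rises to a double bond, while O7-C10, C8-C2 and C5-O1 each drop to a single bond. The ring of the drawn product has six atoms.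

From these structures the forecaster reasoned that C2 should be strongly electrophilic and that O1 should be the natural nucleophile. The forecaster expected O1 to approach C2 first, since O7 would be a modest nucleophile and C5 would be only moderately electrophilic until that contact had built positive charge on C5. The forecaster reasoned that C2-O1 should form clearly ahead of O7-C5, and that the ring should close in a second phase after the saddle point. The forecaster concluded that the path would run in two stages through a single transition state. The transition state should sit centrally with one bond largely made and the other barely begun. The forecaster judged the climb from the complex of the two partners to be facile.

For the path, energies are given in electronic energy at B3LYP-D3(BJ)/def2-SVP in the gas phase, unless something else is named, and a barrier is counted from the complex of the two partners. The charges are IAO charges and the bond orders are of Wiberg's kind, in the IAO basis. Take the contacts O7-C5 and C2-O1: at 24% of the stretch of the path in which the bonds change the electronic energy at B3LYP-D3(BJ)/def2-SVP in the gas phase is 9.3 kcal/mol above the complex of the two partners, with O7-C5 at 2.11 Å (bond order 0.20), C2-O1 at 2.20 Å (0.13).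

Where does the transition state lie? The transition state lies at 35% of the stretch of the path in which the bonds change. The blind forecast that the transition state would be central does not hold: the two forming bonds have made 26% of their change in bond order at the transition state, on average: by that measure (under 40% early, over 60% late) it is early; where it lies on the way, in per cent of the stretch, is another measure. Over this climb the calculation finds a barrier of 12.8 kcal/mol in electronic energy above the complex of the two partners at ωB97M-V/def2-TZVP//B3LYP-D3(BJ)/def2-SVP in the gas phase, beside a barrier of 10.0 kcal/mol in electronic energy above the complex of the two partners at B3LYP-D3(BJ)/def2-SVP in the gas phase. The blind forecast of 13.0 kcal/mol for the barrier in electronic energy above the complex of the two partners at B3LYP-D3(BJ)/def2-SVP in the gas phase was 3.0 kcal/mol too high.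

Do the two forming bonds change at once or one after the other? The blind forecast that C2-O1 would change before O7-C5 along the path does not hold: along the path O7-C5 and C2-O1 change together. In numbers, O7-C5 reaches half of its change at 48% of the stretch of the path in which the bonds change, and C2-O1 reaches half of its change at 52% of that stretch. As for the shape of the whole path, the blind forecast that the path would run in two stages does not hold: along the path the bonds change in one stage.

The atoms O7, C5, C2 and O1 can be read once more: at 98% of the stretch of the path in which the bonds change the electronic energy at B3LYP-D3(BJ)/def2-SVP in the gas phase is 16.5 kcal/mol below the complex of the two partners, with O7-C5 at 1.43 Å (bond order 0.90), C2-O1 at 1.41 Å (0.91). At 98% of that stretch the path is not yet at its end: the energy there lies 7.1 kcal/mol above the minimum at the product end of the path. The calculation gives a -23.6 kcal/mol reaction energy in electronic energy between the minima at the two ends of the path at B3LYP-D3(BJ)/def2-SVP in the gas phase.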